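`C/[C:8](=[CH:9]/N)[CH2:4][CH:5]=O`

The forecaster pictured the formyl carbon C5 hopping from one end of a three-carbon unit to the other. That is what the drawing asks for. The starting material is `C/C(=C/N)CC=O`, or with its labels `C/[C:8](=[CH:9]/N)[CH2:4][CH:5]=O`. In it C5 is the aldehyde carbon and hangs on the methylene carbon C4. C4 is joined to C8, which carries a methyl group and is double-bonded to C9, and C9 bears the amino group. In the product, `C[C:8]([C@H:9](N)[CH:5]=O)=[CH2:4]`, the aldehyde carbon is attached to C9 instead. C5-C9 forms and C4-C5 breaks. C8-C9 drops to a single bond, and C4-C8 rises to a double bond. The atoms C4, C8, C9 and C5 are the ones that have to come together, and they make a ring of four atoms at the transition state.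

The forecaster reasoned that C5 would be bound to both ends of the three-carbon unit at once during the shift. It thought that such a migration of a carbon group should be costly in itself, but that the carbonyl of the formyl group could be drawn in to ease the cost. The forecaster mistakenly argued that the amino group should make C9 the nucleophilic end (the nucleophilic carbon of this enamine is in fact C8), so that the new bond would be an attack on a carbonyl carbon of the right polarity. The methyl group on C8 was thought to help as well. Against this, the forecaster expected the tight four-centre arrangement and the twisting of the aldehyde to keep the barrier high. On the position of the transition state, the forecaster judged starting material and product to be neutral molecules of like stability, so that the saddle point should lie near the middle of the path. For the two partial bonds, it reasoned that breaking at C4 would run slightly ahead, so that the forming bond should still be the longer of the two.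

Now to the geometry of the optimised structures. The bond that has to go starts from a C4-C5 distance of 1.51 Å at the reactant end of the path. At the saddle point the calculation finds a C4-C5 distance of 2.16 Å at the transition state. The forecast of 2.12 Å for C4-C5 was 0.04 Å too short, which counts as a hit. The other partial bond is the one to the carbon that bears the amino group. Here the optimised saddle point has a C5-C9 distance of 2.11 Å. As to this contact, the forecast of 2.25 Å for C5-C9 was 0.14 Å too long, which counts as a hit. Once the shift is complete, the new bond settles at a C5-C9 distance of 1.54 Å at the product end of the path. Set side by side, C5-C9 at the transition state, 2.11 Å, is shorter than C4-C5, 2.16 Å.

Lengths are one way to see how far each bond has come; bond orders are another. A word on definitions: charges are IAO charges and bond orders are Wiberg bond orders in the IAO basis, at B3LYP-D3(BJ)/def2-SVP. The migrating carbon keeps a C4-C5 bond order of 0.39 at the transition state and has a C5-C9 bond order of 0.35. In the three-carbon backbone there is a C4-C8 bond order of 1.26 and a C8-C9 bond order of 1.20. Counted as progress, C4-C5 stands at 62% of its change in bond order, while C5-C9 stands at 35% of its change in bond order. On average the two forming and breaking bonds stand at 49% of their change in bond order. Where does that put the saddle point on the path? The blind forecast that the transition state would be central holds: this is a central transition state.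

What remains is the height of the climb. For the energies, barriers are counted from the minimum at the reactant end of the path; unless something else is named they are given in electronic energy, in the gas phase, at ωB97M-V/def2-TZVP//B3LYP-D3(BJ)/def2-SVP. The overall change from starting material to product comes out as a reaction energy of 7.4 kcal/mol in electronic energy between the minima at the two ends of the path at ωB97M-V/def2-TZVP//B3LYP-D3(BJ)/def2-SVP in the gas phase. At this level the shift is more uphill than the forecaster's guess of like stability implied. For the shift itself the computed profile shows a barrier of 62.7 kcal/mol in electronic energy above the minimum at the reactant end of the path at ωB97M-V/def2-TZVP//B3LYP-D3(BJ)/def2-SVP in the gas phase. The blind forecast of 35.0 kcal/mol for the barrier in electronic energy above the minimum at the reactant end of the path at ωB97M-V/def2-TZVP//B3LYP-D3(BJ)/def2-SVP in the gas phase was 27.7 kcal/mol too low.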